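`C[C@@:6]12CC[C@@H:8]([CH:5]=[N:7]1)[N:9]=[N:1]2>>C[C:6]1=[N:7][CH:5]=[CH:8]CC1.[N:9]#[N:1]`

`CNC(=O)[C@H]1C[C@@:6]2(C)[N:7]=[CH:5][C@@H:8]1[N:9]=[N:1]2>>CNC(=O)[C@H]1C[C:6](C)=[N:7][CH:5]=[CH:8]1.[N:9]#[N:1]`

The two reactions shown share their class: either one, taken from left to right as drawn, is a retro-Diels-Alder loss of dinitrogen from the bridged adduct of an azine and an alkene or allene.

The hydrogen member and the methylcarbamoyl member share one bicyclic skeleton on the left-hand side. Its bridgehead atoms are C6, which carries a methyl group, and C8, and three two-atom bridges link them: the double-bonded pair N1 and N9, the double-bonded pair N7 and C5, and a saturated two-carbon chain. The right-hand side of each reaction holds two molecules: dinitrogen, made of N1 and N9, and a six-membered ring of C6, N7, C5, C8 and the two chain carbons. The bonds C6-N1 and N9-C8 are gone. No pair of atoms that stands unbonded on the left-hand side is bonded on the right-hand side. N1-N9 rises to a triple bond, C6-N7 and C8-C5 each rise to a double bond, and C5-N7 drops to a single bond. The one change of group lies on the chain carbon bonded to C8. In the hydrogen member this carbon bears two hydrogens; in the methylcarbamoyl member a methylcarbamoyl group replaces one of them. On both sides of the reaction, the group therefore stands next to C8, and the second chain carbon lies between its carbon and C6.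

Neither kind of energy has structures of its own: structures and harmonic frequencies are those of B3LYP-D3(BJ)/def2-SVP; both reaction energies are defined alike: the difference between the separate, relaxed molecules of the two sides, with the left-hand side subtracted; what is compared throughout is the reaction energy at B3LYP-D3(BJ)/def2-SVP in the gas phase; two reaction energies within 1.0 kcal/mol of each other are too close to call; otherwise the more negative one is named as the lower; zero-point correction means adding, for each molecule, the energy that its harmonic vibrations keep at absolute zero.

The hydrogen member has a reaction energy of -31.6 kcal/mol in electronic energy, the methylcarbamoyl member one of -33.6 kcal/mol: a difference of 2.0 kcal/mol, and the methylcarbamoyl member lies lower.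

Taken in the zero-point-corrected energy, the reaction energy is -35.7 kcal/mol in the hydrogen member's case and -37.5 kcal/mol in the methylcarbamoyl member's, so that the methylcarbamoyl member lies 1.8 kcal/mol lower.

Subtracting the hydrogen member's reaction energy from the methylcarbamoyl member's gives the energy of a formal exchange: the methylcarbamoyl member's reaction forwards, the hydrogen member's backwards.

The shifts from electronic energy to the zero-point-corrected energy are -4.1 kcal/mol (the hydrogen member) and -3.9 kcal/mol (the methylcarbamoyl member); that takes the difference from -2.0 kcal/mol to -1.8 kcal/mol: a change of 0.2 kcal/mol.

From 385 reactions of this class 416 pairs were formed and counted: signs aside, the median is 4.1 kcal/mol for a reaction energy's shift and 0.1 kcal/mol for a difference's change, and 0.2 kcal/mol bounds the change in eight pairs out of ten; ranking is possible in electronic energy for 191 pairs: in the zero-point-corrected energy the ranking comes out the same in 183, opposite in none, too close to call in 8; this pair was itself counted for the class.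

If a further pair from the class is to be judged, no correction is applied: the difference in electronic energy is taken over in the zero-point-corrected energy, and eight times out of ten that misses by 0.2 kcal/mol or less; of the 191 ranked pairs the ranking survives in 183; for a single reaction energy the median shift is 4.1 kcal/mol: at least twice a difference's 0.1 kcal/mol; agreement between the two settings is counted; the accuracy of the harmonic treatment is a separate matter.

Carried over unchanged, this pair's difference would be off by 0.2 kcal/mol, within the 0.2 kcal/mol allowed; the methylcarbamoyl member stays the lower member, in electronic energy and in the zero-point-corrected energy.

How often such an estimate holds was counted on some computed cases of the class; for further cases it may hold less often.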